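Good, let us start with the drawing, and look at what sits on the reacting atoms in `C[C:4](=[CH2:8])[N-:7][N+:5]#[C:1]c1ccc([N+](=O)[O-])cc1>>C[C:4]1=[N:7][N:5]=[C:1](c2ccc([N+](=O)[O-])cc2)[CH2:8]1`. What do you see at the left end of the chain? C1 carries a nitrophenyl group and is drawn with a triple bond to N5, and N5 bears the formal positive charge. N7, the next atom along, bears the formal negative charge and is joined to C4. And the other end? C4 carries a methyl group and a methylene end, C8, drawn with a double bond to C4.

Now compare the two sides of the arrow. C1-C8 forms, so the open chain closes to a five-membered ring of C1, N5, N7, C4 and C8. C4-C8 drops to a single bond, and N7-C4 rises to a double bond. C1-N5 is drawn triple on the left and double on the right.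

The step drawn here, read from left to right, is a 1,5-electrocyclisation of an N-vinyl nitrile imine.

The saddle point and the minima on both sides were optimised at B3LYP-D3(BJ)/def2-SVP, and every other level you meet today is a single point on those geometries. So what is open? How high is the barrier at the geometry's own level, what is the reaction energy there, and how far do these numbers differ at the other levels?

One convention for everything that comes: read every energy as electronic energy at B3LYP-D3(BJ)/def2-SVP in the gas phase unless the sentence names something else, and every barrier as measured from the reactant at its lowest located minimum. At home, then, you have an 18.0 kcal/mol barrier in electronic energy above the reactant at its lowest located minimum at B3LYP-D3(BJ)/def2-SVP in the gas phase. For the step as a whole, the calculation has a -40.2 kcal/mol reaction energy in electronic energy between the reactant and the product, each at its lowest located minimum at B3LYP-D3(BJ)/def2-SVP in the gas phase.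

Take the basis set next. What do you get at B3LYP-D3(BJ)/6-31G(d)? The saddle point stands at a 15.3 kcal/mol barrier in electronic energy above the reactant at its lowest located minimum at B3LYP-D3(BJ)/6-31G(d)//B3LYP-D3(BJ)/def2-SVP in the gas phase. The ring and the chain are separated by a -45.0 kcal/mol reaction energy in electronic energy between the reactant and the product, each at its lowest located minimum at B3LYP-D3(BJ)/6-31G(d)//B3LYP-D3(BJ)/def2-SVP in the gas phase. Going from B3LYP-D3(BJ)/def2-SVP to B3LYP-D3(BJ)/6-31G(d)//B3LYP-D3(BJ)/def2-SVP, in electronic energy in the gas phase, lowers the barrier, counted from the reactant at its lowest located minimum, by 2.7 kcal/mol.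

Now change the functional and keep the basis set, which brings you to PBE0-D3(BJ)/def2-SVP. Here you read an 18.1 kcal/mol barrier in electronic energy above the reactant at its lowest located minimum at PBE0-D3(BJ)/def2-SVP//B3LYP-D3(BJ)/def2-SVP in the gas phase. The step as a whole comes out with a -45.2 kcal/mol reaction energy in electronic energy between the reactant and the product, each at its lowest located minimum at PBE0-D3(BJ)/def2-SVP//B3LYP-D3(BJ)/def2-SVP in the gas phase. Going from B3LYP-D3(BJ)/def2-SVP to PBE0-D3(BJ)/def2-SVP//B3LYP-D3(BJ)/def2-SVP, in electronic energy in the gas phase, moves the barrier, counted from the reactant at its lowest located minimum, by 0.1 kcal/mol, which counts as about the same.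

And the last level? This saddle point then carries an 18.8 kcal/mol barrier in electronic energy above the reactant at its lowest located minimum at M06-2X/def2-TZVP//B3LYP-D3(BJ)/def2-SVP in the gas phase. From chain to ring you find a -46.0 kcal/mol reaction energy in electronic energy between the reactant and the product, each at its lowest located minimum at M06-2X/def2-TZVP//B3LYP-D3(BJ)/def2-SVP in the gas phase. Going from B3LYP-D3(BJ)/def2-SVP to M06-2X/def2-TZVP//B3LYP-D3(BJ)/def2-SVP, in electronic energy in the gas phase, moves the barrier, counted from the reactant at its lowest located minimum, by 0.8 kcal/mol, which counts as about the same.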